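`N[O:2][CH2:4][O:9][CH:7]=O`

Begin with the ring of four atoms in which the bonds change at the saddle point: O2, C4, O9 and C7, in the reaction `N[O:2][CH2:4][O:9][CH:7]=O>>[O:9]=[CH2:4].N[O:2][CH:7]=O`. A class here gathers steps in which the same bonds change; in this step a carbon-oxygen bond forms, two carbon-oxygen bonds break and a carbon-oxygen single bond becomes a double bond; its fellow members are steps that start from one molecule, from two public data sets, recomputed here. The class takes in which changing bonds share an atom and leaves out all else in a structure; in size the members go up to 10 non-hydrogen atoms.

What is the starting molecule, `N[O:2][CH2:4][O:9][CH:7]=O`? You have one open chain here: an amino group on O2, O2 on the methylene carbon C4, C4 on O9, and O9 on the formyl carbon C7. What does each reacting atom carry? Beyond its bond to C4, O2 bears the amino nitrogen. C4 bears two hydrogens. O9 is bonded to C4 and C7 and to nothing else. C7 bears one hydrogen and a doubly bonded oxygen, an atom without a label. Which bonds are lost? C7-O9 breaks, and C4-O2 breaks. What is new in the products? You get two molecules from this one. In `N[O:2][CH:7]=O`, C7-O2 is the new bond, and O2 now bears the formyl carbon. In `[CH2:4]=[O:9]`, which is formaldehyde, C4-O9 rises to a double bond.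

Both barriers count from the minimum at the reactant end of the path, at B3LYP-D3(BJ)/def2-SVP in the gas phase, with geometries and harmonic frequencies of that level; in this class one molecule passes through the saddle point. No vibration is ever at rest; what all of them keep at absolute zero is the zero-point energy, and its change enters the barrier. For this step the calculation gives 53.0 kcal/mol in electronic energy and 50.4 kcal/mol with zero-point energy: its correction is -2.6 kcal/mol. 110 steps counted for the class: a median correction of -2.7 kcal/mol, four in five between -3.4 kcal/mol and -1.6 kcal/mol; this step's correction lies inside that range. An estimate for a further step of the class: its electronic barrier with 2.7 kcal/mol taken off, give or take 1.1 kcal/mol; at least four counted steps in five bear that out. Checked on this step itself: 50.3 kcal/mol from the rule, 50.4 kcal/mol from the calculation, a distance of 0.1 kcal/mol, inside the margin.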